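At the reactant end of the path, before any bond has started to change, there are two separate molecules. The boron compound is `CO[B:9](OC)[CH2:3]/[CH:1]=[CH:4]/Cl`, the aldehyde is `FC(F)[CH:7]=[O:6]`, and the step as drawn is `CO[B:9](OC)[CH2:3]/[CH:1]=[CH:4]/Cl.FC(F)[CH:7]=[O:6]>>CO[B:9](OC)[O:6][C@H:7](C(F)F)[C@@H:4](Cl)[CH:1]=[CH2:3]`.

The step drawn here, read from left to right, is an allylboration of an aldehyde.

What sits on the reacting atoms at this end? B9 has three neighbours: the oxygens of two methoxy groups and the methylene carbon C3. C3 is bonded to C1, and C1 is double-bonded to C4. C4 bears a chlorine atom and one hydrogen. The double bond is drawn trans, with C3 and the chlorine on opposite sides of it. In the aldehyde, C7 is double-bonded to O6 and bears one hydrogen and a difluoromethyl group.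

Which bonds form and which break? Two bonds form. C4-C7 forms and joins the chlorine-bearing carbon to the aldehyde carbon. B9-O6 forms and joins the boron to the aldehyde oxygen. One bond breaks: C3-B9 is lost. The new carbon-carbon bond thus stands at the other end of the three-carbon unit from the carbon that gives up the boron.

What happens to the bonds between these atoms? C1-C3 rises to a double bond. C4-C1 drops to a single bond. O6-C7 drops to a single bond. The double bond of the three-carbon unit has moved along it by one position, and the carbonyl group is gone.

What stands at the reacting atoms at the product end? C3 and C1 are now a vinyl group on C4. C4 carries that vinyl group, the chlorine, one hydrogen and C7. C7 carries O6, the difluoromethyl group, one hydrogen and C4. The carbons form an unbranched chain of five, and C4 and C7 are neighbouring stereocentres, each drawn with a defined configuration. B9 is bonded to three oxygens, those of the two methoxy groups and O6, which makes the product a borate ester.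

How are the reacting atoms arranged between the two ends? All six bond changes belong to the same step. At the saddle point, B9, O6, C7, C4, C1 and C3 form a ring of six atoms, and its shape is a chair.

Counted from the complex of the two partners, the energies are electronic, at B3LYP-D3(BJ)/def2-SVP in the gas phase; how far a bond has come is measured by the share made of its change in Wiberg bond order from end to end of the path. The barrier comes to 8.7 kcal/mol, the reaction energy to -42.5 kcal/mol. The saddle point in numbers: C4-C7 2.36 Å (bond order 0.24), B9-O6 1.64 Å (bond order 0.57) and C3-B9 1.71 Å (bond order 0.71). 33%: so far, on the mean, the three forming and breaking bonds have come at the saddle point; over 67 steps of the class, computed alike, the median is 38%, and the middle eight tenths run from 29% to 45%: this step lies inside that span. Cut in two at their median reaction energy, -36.4 kcal/mol, these steps part so: the more downhill half has its saddle points at a median of 34%, the other half at 43%: in this class the bonds have come less far at the saddle points of the more downhill steps; this step is of the more downhill half. Beside two other classes computed alike, from the most downhill on, each with its median reaction energy and the median of how far the bonds have come at its saddle points: this step's own class, 67 steps: -36.4 kcal/mol, 38%; 43 steps of the kind a 4 pi electrocyclic ring closure of a pentadienyl cation: -19.5 kcal/mol, 29%; 54 steps of the kind an ester pyrolysis (syn elimination of an acid from a carboxylic or carbonic ester): +9.6 kcal/mol, 53%. In this step's class the bonds have come within 9 points of the class's median in eight of ten or more of the steps: so much to allow for on a next step of the class; less far the more downhill that next step is.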